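Two molecules meet in `O=[C:2]=[CH:1]Br.Clc1ccccc1[CH:4]=[O:8]>>O=[C:2]1[C@H:1](Br)[C@H:4](c2ccccc2Cl)[O:8]1`, and as a synthetic chemist I look first at what hangs on the four labelled atoms. On the left is a ketene carrying bromine: C1 holds one bromine and one hydrogen and is double-bonded to C2, and C2 is double-bonded in turn to an unlabelled oxygen. C2 carries no other group. On the right is an aromatic aldehyde: C4 is the aldehyde carbon, with one hydrogen, a double bond to O8 and a benzene ring attached. That ring has a chlorine in the ortho position, on the ring carbon next to the one holding C4. O8 has no bond other than the one to C4.

As drawn, from left to right, this step is a [2+2] cycloaddition of a ketene with a carbonyl compound to a beta-lactone.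

Now the bookkeeping, atom by atom. Two bonds form. C1-C4 forms, joining the bromine-bearing carbon of the ketene to the aldehyde carbon. C2-O8 forms, joining the central ketene carbon to the aldehyde oxygen. C1-C2 drops to a single bond, and C4-O8 drops to a single bond. Both of these stay in the product as ring bonds.

The product ring has four members: three carbons and one oxygen. Walking round it from C1, one passes C2, then O8, then C4, and returns to C1. The unlabelled oxygen stays on C2 and keeps its double bond, as the carbonyl oxygen of the lactone. C2 ends up bonded to three atoms: C1, O8 and that oxygen.

The substituents stay where they were. Bromine remains on C1 and the chlorinated benzene ring remains on C4, each of these carbons with its one hydrogen, and the two groups now sit on neighbouring ring carbons. C1 and C4 are both stereocentres in the product as drawn. The carbon-bromine bond and the chlorine on the benzene ring stand outside the list of bonds that change.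

For a chemist planning around this step, two questions remain. How far have C1-C4 and C2-O8 come at the saddle point, and where does this step stand among its like?

Energies are electronic, at B3LYP-D3(BJ)/def2-SVP in the gas phase, counted from the complex of the two partners; how far a bond has come means the share made of its change in Wiberg bond order between the path's two ends. The step has a barrier of 19.6 kcal/mol and a reaction energy of -27.4 kcal/mol. At the saddle point C1-C4 measures 2.45 Å (bond order 0.21) and C2-O8 measures 1.71 Å (bond order 0.49). At the saddle point the two forming bonds have come 35% of their way on the mean; its class, 342 steps computed alike, has a median of 34%, with eight of ten from 29% to 41%: this step lies inside that span. Cut in two at their median reaction energy, -30.7 kcal/mol, these steps part so: the more downhill half has its saddle points at a median of 32%, the other half at 36%: 4 points apart, the more downhill half the less far along, but step by step the tie is weak (a correlation of +0.33 between reaction energy and progress; under +0.50): in this class the two halves do not part clearly; this step is of the less downhill half. Three classes computed alike, in the order of their median reaction energies, each with that median and with the median of how far the bonds have come at its saddle points: 67 steps of the kind a diimide reduction of an alkyne: -89.5 kcal/mol, 15%; this step's own class, 342 steps: -30.7 kcal/mol, 34%; 73 steps of the kind a 1,5-shift of an acyl group between the two oxygens of an enol ester of a 1,3-dicarbonyl compound: +0.3 kcal/mol, 50%. In this step's class the bonds have come within 7 points of the class's median in eight of ten or more of the steps: so much to allow for on a next step of the class.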